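`NC(=O)[C:4](/[CH:9]=[CH:8]\[CH:5]=[CH2:7])=[CH2:1]>>NC(=O)[C:4]1=[CH:9][CH:8]=[CH:5][CH2:7][CH2:1]1`

`OC[C:4](/[CH:9]=[CH:8]\[CH:5]=[CH2:7])=[CH2:1]>>OC[C:4]1=[CH:9][CH:8]=[CH:5][CH2:7][CH2:1]1`

One class holds both reactions shown: taken from left to right as drawn, either one is a 6 pi electrocyclic ring closure.

The carbamoyl member and the hydroxymethyl member share the same carbon framework change: the left-hand side is an open chain of six carbons with three double bonds, and the right-hand side is a six-membered ring with two. On the left-hand side, the chain runs from C1 through C4, C9, C8 and C5 to C7, with double bonds at C4-C1, C8-C9 and C7-C5. On the right-hand side, C7-C1 is a new bond that closes the ring. C9-C4 and C5-C8 rise to double bonds, and C4-C1, C8-C9 and C7-C5 drop to single bonds. The one changed group stands on C4: a carbamoyl group in the carbamoyl member, a hydroxymethyl group in the hydroxymethyl member. On both sides of each reaction it sits directly on C4, an atom whose bonds change.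

Lower means more negative or less positive, and a lower member is named only where the two differ by more than 1.0 kcal/mol; what is compared throughout is the electronic reaction energy at B3LYP-D3(BJ)/def2-SVP; both reaction energies are defined alike: the difference between the reactant and the product, each at its lowest located minimum, with the left-hand side subtracted; in the solvent model no structure is relaxed again: reactants and products stand as optimised in the gas phase.

The reaction energies in the gas phase are -21.9 kcal/mol (the carbamoyl member) and -20.1 kcal/mol (the hydroxymethyl member); the difference comes to 1.8 kcal/mol, and the lower value belongs to the carbamoyl member.

The carbamoyl member's reaction energy in a conductor-like polarizable continuum model of toluene amounts to -21.8 kcal/mol, the hydroxymethyl member's to -20.0 kcal/mol; the carbamoyl member's reaction energy is the lower of the two, by 1.8 kcal/mol.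

The difference, the hydroxymethyl member's reaction energy less the carbamoyl member's, is what a formal exchange would cost or give: the hydroxymethyl member's reaction forwards together with the carbamoyl member's backwards.

The carbamoyl member's reaction energy shifts by +0.1 kcal/mol between the gas phase and the conductor-like model of toluene; the hydroxymethyl member's shifts by +0.1 kcal/mol: the difference stays at +1.8 kcal/mol, the same to the tenth.

The count for this class covers 108 pairs built from 88 reactions: one reaction energy shifts by 0.2 kcal/mol and a pair's difference by 0.1 kcal/mol (median sizes); in eight pairs out of ten the difference changes by 0.3 kcal/mol at most; a lower member can be named in the gas phase in 81 pairs: in the conductor-like model of toluene the same member is lower in 77, the other in none, and the call is too close in 4; this pair was itself counted.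

If a further pair from the class is to be judged, the difference in the conductor-like model of toluene can be put equal to the one in the gas phase, a rule that is off by 0.3 kcal/mol or less eight times out of ten; the ranking is kept in 77 of 81 ranked pairs; for a single reaction energy the median shift is 0.2 kcal/mol, two times the difference's 0.1 kcal/mol or more; the counts compare one setting with the other and give no verdict on the continuum model.

The rule holds exactly here: the difference is the same to the tenth at both settings; and the carbamoyl member keeps the lower reaction energy from the gas phase to the conductor-like model of toluene.

How often such an estimate holds was counted on some computed cases of the class; for further cases it may hold less often.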